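I start with the drawing: `C[N+:6](=[CH2:4])[CH-:5]/[C:3](C)=[C:1](/C#N)[CH3:7]>>C[N:6]([CH3:4])/[CH:5]=[C:3](/C)[C:1](C#N)=[CH2:7]`. C7 is a methyl carbon on C1, and C1 also carries the cyano group. C1 is double-bonded to C3, and C3 carries a methyl group of its own. C3 is joined to C5, the carbon with the formal negative charge, and C5 is joined to N6, the formally positive nitrogen. N6 carries another methyl group and the methylene end C4.

As drawn, from left to right, this step is a [1,6] shift of hydrogen from a methyl group, cis to the dipole on the far carbon of the vinyl group, to the methylene end of a vinyl azomethine ylide, giving an N-methyl-1-aminodiene.

Now I write down what has to change. H7 leaves C7 and lands on C4. One bond forms, H7-C4, and one breaks, H7-C7. Along the chain, C7-C1 rises to a double bond and C3-C5 rises to a double bond. C1-C3 drops to a single bond, and N6-C4 drops to a single bond. The product carries no formal charges.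

By bond order is meant the Wiberg bond order in the IAO basis, by charge the IAO charge, at B3LYP-D3(BJ)/def2-SVP. Where does H7 stand at the saddle point? What has happened to the chain bonds by then? How high is the climb, and where does the step end?

I take the geometry next. The saddle point has H7-C4 at 1.46 Å and H7-C7 at 1.30 Å at the transition state. I set that beside the two ends: the reactant has H7-C7 measuring 1.12 Å at the reactant end of the path, and the product has H7-C4 measuring 1.11 Å at the product end of the path.

Now the bonding at the saddle point. H7 is bound to both carbons, with a bond order of 0.39 for H7-C4 at the transition state and a bond order of 0.55 for H7-C7. How far along is each bond? H7-C4 has covered 38% of the way to its product bond order, and H7-C7 has covered 40% of the way to its product bond order. At the transition state, H7-C7 and H7-C4 are about equally far along. On average the two forming and breaking bonds stand at 39% of their change in bond order at the transition state, and the transition state is early.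

The chain comes next. I find a bond order of 1.26 for C7-C1 at the transition state and a bond order of 1.46 for C3-C5. Then come a bond order of 1.32 for C1-C3 and a bond order of 1.24 for N6-C4. Along the path the bonds change in one stage.

Does H7 change its charge on the way to the saddle point? The calculation has H7 with a charge of 0.12 e at the reactant end of the path and H7 with a charge of 0.13 e at the transition state.

Now the height of the climb. Energies are given in enthalpy at ωB97M-V/def2-TZVP//B3LYP-D3(BJ)/def2-SVP in the gas phase and a barrier is counted from the minimum at the reactant end of the path, unless something else is named. In the calculation, keeping the structures of the saddle point and of the minima on both sides as B3LYP-D3(BJ)/def2-SVP gave them, the barrier in enthalpy above the minimum at the reactant end of the path in the gas phase is 2.2 kcal/mol at B3LYP-D3(BJ)/def2-SVP, 2.6 kcal/mol at B3LYP-D3(BJ)/6-31G(d), 2.5 kcal/mol at PBE0-D3(BJ)/def2-TZVP, 4.2 kcal/mol at ωB97X-D/def2-TZVP and 5.0 kcal/mol at ωB97M-V/def2-TZVP. Does a continuum medium move this barrier? At B3LYP-D3(BJ)/def2-SVP, in electronic energy, the SMD (solvation model based on density) continuum model of acetonitrile in place of the gas phase moves the barrier, counted from the minimum at the reactant end of the path, by 0.7 kcal/mol: the two values count as about the same.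

Where does the step end? It closes with a reaction energy of -18.8 kcal/mol at ωB97M-V/def2-TZVP//B3LYP-D3(BJ)/def2-SVP in the gas phase, in enthalpy, between the minima at the two ends of the path.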